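`C[SiH:1](C)[CH2:6]/[CH:5]=[CH:8]/c1cccc(C#N)c1`

Where in the transition state does a change of one group on C8 show itself? Let us put the reaction on the board for the 3-cyanophenyl member: `C[SiH:1](C)[CH2:6]/[CH:5]=[CH:8]/c1cccc(C#N)c1>>C[SiH:1](C)[C@@H:8](c1cccc(C#N)c1)[CH:5]=[CH2:6]`. Beside it we write the isobutyl member: `CC(C)C/[CH:8]=[CH:5]/[CH2:6][SiH:1](C)C>>CC(C)C[C@H:8]([CH:5]=[CH2:6])[SiH:1](C)C`. Reading the labels, the silicon Si1, with its two methyl groups and its hydrogen, sits on the methylene carbon C6 and moves across C5 to C8. Si1-C8 forms and Si1-C6 breaks, while C6-C5 rises to a double bond and C5-C8 drops to a single bond.

Nothing differs between the two drawings except the group on C8: a 3-cyanophenyl ring in one, an isobutyl chain in the other. That group stands directly on a reacting atom, the very carbon where the new bond to silicon forms. C6, at the other end of the three-carbon unit, carries no such group. What does this change do to the barrier? Does the bond at C8 differ between the members, or the bond at C6?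

Let us settle our terms for the energies: unless something else is named, an energy here is an electronic energy at ωB97M-V/def2-TZVP on geometries from B3LYP-D3(BJ)/def2-SVP in the gas phase, and a barrier is counted from the reactant at its lowest located minimum. In the calculation, going from the isobutyl member to the 3-cyanophenyl member lowers the barrier in electronic energy above the reactant at its lowest located minimum at ωB97M-V/def2-TZVP//B3LYP-D3(BJ)/def2-SVP in the gas phase by 1.9 kcal/mol, from 48.9 kcal/mol to 47.0 kcal/mol.

Now we look at each saddle point in turn. The group stands on C8. We begin with Si1-C8. To talk about how far a bond has travelled, we need a scale: bond orders are Wiberg bond orders in the IAO basis, at B3LYP-D3(BJ)/def2-SVP. How far has Si1-C8 come in each member? The share of its change in bond order that Si1-C8 has made at the transition state of the isobutyl member, 28%, and that at the transition state of the 3-cyanophenyl member, 25%, are about the same. We write the distances on the board too: the isobutyl member shows Si1-C8 at 2.36 Å at the transition state of the isobutyl member, and the 3-cyanophenyl member shows Si1-C8 at 2.39 Å at the transition state of the 3-cyanophenyl member.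

Now the other end of the silicon's journey, Si1-C6, the bond that breaks. What share of its change has it made? The share of its change in bond order that Si1-C6 has made at the transition state of the 3-cyanophenyl member, 82%, is larger than that at the transition state of the isobutyl member, 75%. And how long is it at the saddle point? Si1-C6 at the transition state of the isobutyl member, 2.35 Å, is shorter than that bond at the transition state of the 3-cyanophenyl member, 2.50 Å.

Within each member, which of the two silicon-carbon bonds has gone further? At the transition state of the isobutyl member, Si1-C6 is further along than Si1-C8, and at the transition state of the 3-cyanophenyl member, Si1-C6 is further along than Si1-C8. Where along the path do the saddle points stand? The transition state is central in both members. And where does the step end? In the calculation, the reaction energy in electronic energy between the separate, relaxed molecules of the two sides at ωB97M-V/def2-TZVP//B3LYP-D3(BJ)/def2-SVP in the gas phase for the isobutyl member, 2.6 kcal/mol, and that for the 3-cyanophenyl member, 3.6 kcal/mol, are about the same.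

And the Si1-C6 distance at the transition state: how does it go along with the barrier?

In this pair the lower barrier in electronic energy above the reactant at its lowest located minimum at ωB97M-V/def2-TZVP//B3LYP-D3(BJ)/def2-SVP in the gas phase goes with the longer Si1-C6 distance at the transition state.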